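The bonds to be made and broken stand in the labelled reaction `C[Si](C)(C)[C:3](/[CH:1]=[N:2]/C)=[C:6](\C)[CH3:8]>>C[Si](C)(C)/[C:3](=[CH:1]/[NH:2]C)[C:6](C)=[CH2:8]`: H8-N2 is new on the product side, and H8-C8 is gone. As drawn, from left to right, this step is a [1,5] sigmatropic shift of hydrogen from a methyl group, cis to the imine carbon and facing the lone pair of nitrogen, to the nitrogen of a 1-azadiene, giving a dienamine. The reactant is an uncharged open-chain imine with N2 double-bonded to C1. C1 is joined by a single bond to C3, and C3 by a double bond to C6. C8 is a methyl carbon on C6, and it bears H8 among its three hydrogens. N2 bears a methyl group and a lone pair, C3 bears a trimethylsilyl group, and C6 bears a second methyl group in addition to C8. The product is an uncharged open-chain dienamine, a secondary amine at N2, where H8 is the hydrogen on nitrogen. C1-N2 drops to a single bond, and C3-C1 rises to a double bond. C6-C3 drops to a single bond, and C8-C6 rises to a double bond. C8 is a methylene end in the product, with two hydrogens on it. Neither molecule contains a ring, and both are built from the same atoms, so the product is an isomer of the reactant. Throughout this class one molecule becomes another; the two reaction energies told here are taken between the reactant and the product, each at its lowest located minimum, as the product side's energy less the reactant side's; energies, geometries and harmonic frequencies alike come from B3LYP-D3(BJ)/def2-SVP, gas phase. For this step the calculation gives a reaction energy of -1.8 kcal/mol in electronic energy and of -0.9 kcal/mol with zero-point energy: its correction is +0.9 kcal/mol. With the count of molecules unchanged no vibration is won from free motion or lost to it; each vibration holds zero-point energy even at absolute zero, and the correction comes from how stiff the vibrations are on either side. Whatever the class, over 14,077 computed steps in which one molecule becomes another, the largest with 26 non-hydrogen atoms, the corrections have their median at 0.0 kcal/mol; -0.9 kcal/mol to +1.8 kcal/mol holds four in five; so a step of no known class is estimated by its electronic reaction energy unchanged, with 1.8 kcal/mol as the margin. Set apart as this class, 71 counted steps show a median correction of +0.9 kcal/mol, with +0.8 kcal/mol to +1.2 kcal/mol for four in five; the step told here stands inside that range. On a further step of the class the estimate of the reaction energy with zero-point energy is its electronic reaction energy plus 0.9 kcal/mol, give or take 0.3 kcal/mol, that range's farthest reach from its median; the margins told here describe the correction's spread, not the reaction energy's accuracy. On this step the coarser rule adds nothing: -1.8 kcal/mol against -0.9 kcal/mol computed, 0.9 kcal/mol apart, inside the coarser rule's margin of 1.8 kcal/mol. With the class's median, -1.8 kcal/mol plus 0.9 kcal/mol, the estimate for this step, -0.9 kcal/mol, meets the computed value to the tenth; the nearer estimate is the class's.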